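Make and break, read from `Clc1cccc(/[CH:2]=[CH:1]/[CH:6]=[CH:5]\[CH:7]=[CH2:3])c1>>Clc1cccc([C@H:2]2[CH2:3][CH:7]=[CH:5][CH:6]=[CH:1]2)c1`: C3-C2 is the one bond that forms, and the five other bonds between the labelled atoms change order. As drawn, from left to right, this step is a 6 pi electrocyclic ring closure. The reactant is an open-chain triene with an aryl group at one terminus. Its six chain carbons run C2, C1, C6, C5, C7, C3, with double bonds drawn at C1-C2, C5-C6 and C3-C7, and with C6-C1 and C7-C5 drawn as the single bonds between them. C3 is the unsubstituted terminus, a methylene carrying two hydrogens. C2 is the other terminus: it bears one hydrogen and the aryl group, a benzene ring with a chlorine meta to the point of attachment. C1, C6, C5 and C7 each carry one hydrogen. The aryl group at C2 is the only substituent on the chain, and the chlorine stands on that ring, outside the six chain carbons. As drawn, C1-C2 is trans, with the aryl group and C6 on opposite sides, and C5-C6 is cis, with C1 and C7 on the same side. Reactant and product are isomers, and the aryl ring with its chlorine is the same on both sides. C3-C2 closes the chain into a ring. C3-C7, C5-C6 and C1-C2 each drop to a single bond, while C7-C5 and C6-C1 each rise to a double bond. The product `Clc1cccc([C@@H:2]2[CH:1]=[CH:6][CH:5]=[CH:7][CH2:3]2)c1` is a six-membered carbocycle holding those two double bonds, with C3 now a ring methylene and C2 a saturated ring carbon bearing hydrogen, the aryl group, C1 and C3, drawn with one configuration at this new stereocentre. In this class one molecule passes through the saddle point; level, geometries and harmonic frequencies: B3LYP-D3(BJ)/def2-SVP; an ideal gas, 298.15 K, 1 atm; barriers count from the reactant at its lowest located minimum. Added here are the changes in zero-point energy and thermal enthalpy and the entropy term, which is minus the temperature times the change in entropy. In electronic energy 28.1 kcal/mol, in free energy 28.9 kcal/mol: this reaction's correction comes to +0.8 kcal/mol. By itself the entropy term is +1.8 kcal/mol: on one molecule's way to the saddle point, translation and nearly all rotation stay as they were. Over 173 counted reactions of the class: a median of +0.8 kcal/mol, 0.0 kcal/mol to +1.3 kcal/mol for four in five; here it lies inside that range. Adding 0.8 kcal/mol to the electronic barrier of each of these reactions gave the one in free energy to within 0.8 kcal/mol in at least four cases in five: the margin to keep. Here: 28.9 kcal/mol by the sum, 28.9 kcal/mol by the calculation: 0.0 kcal/mol apart, inside the margin.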